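`[H]/[N:8]=[CH:2]/CN[CH:3](C)[NH2:9]>>[H]/[N:9]=[C:3](\C)NC[CH2:2][NH2:8]`

As drawn, the chain has an aldimine group at one end and, at the other end, a carbon that bears a methyl group, a hydrogen and a primary amino group; a secondary amine and a methylene group link them. Two hydrogens cross over: C2-H3 and N8-H9 form, C3-H3 and N9-H9 break, through a ring of six reacting atoms. Of the four bonds to hydrogen, has the one between the methyl-bearing carbon and its hydrogen come furthest at the transition state?

Bond by bond, the Wiberg order (IAO basis, at B3LYP-D3(BJ)/def2-SVP) at the reactant end of the path, then at the transition state, then at the product end: C2-H3 0.00, 0.57, 0.94; N8-H9 0.03, 0.21, 0.86; C3-H3 0.92, 0.32, 0.00; N9-H9 0.89, 0.70, 0.06; C3-N9 1.03, 1.28, 1.74; C2-N8 1.97, 1.42, 1.04. For the hydrogen that leaves the methyl-bearing carbon C3, and the one that arrives at the imine nitrogen N8, the calculation finds that among the bonds that form or break the one furthest along at the transition state is C3-H3, which breaks, at 65% of its change in bond order; the one least far along is N8-H9, which forms, at 22%. The synchronicity at the transition state is 0.69: it is counted only over the bonds that form or break (C2-H3, N8-H9, C3-H3 and N9-H9), not over those that only change their order, and 1 would mean that all of them have gone through the same share of their change in bond order.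

The IAO charges on the named atoms, at B3LYP-D3(BJ)/def2-SVP, in e, again at the reactant end of the path, the transition state and the product end: H3 0.06, 0.02, 0.09; C3 0.12, 0.24, 0.27; N9 -0.56, -0.47, -0.53; H9 0.24, 0.25, 0.24; N8 -0.42, -0.56, -0.57; C2 0.04, -0.05, -0.12. N8 is the nitrogen of the aldimine group, double-bonded to C2 in the drawn reactant and the amino nitrogen of the drawn product, and among the named atoms N8 has become more negative by 0.14 e on the way to the transition state, more than any other. C3 is the carbon between the methyl group, the linking secondary amine and N9, the amidine carbon of the drawn product, and on the way to the transition state C3 has become more positive by 0.12 e: the largest such shift among the named atoms. Added up over the changing bonds that end at one atom, the Wiberg orders at the reactant end of the path, at the transition state and at the product end come to: N8 (N8-H9 and C2-N8): 2.00, 1.63, 1.90, lowest at the transition state; C3 (C3-H3 and C3-N9): 1.95, 1.60, 1.74, lowest at the transition state.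

For the double transfer of H3 and H9 the computed path has a barrier of 46.5 kcal/mol in electronic energy above the minimum at the reactant end of the path at ωB97M-V/def2-TZVP//B3LYP-D3(BJ)/def2-SVP in the gas phase.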